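`c1coc(-c2cc[c:8]([N+:9]#[C-:2])cc2)c1`

C8-C2 forms and C8-N9 breaks in this reaction: `c1coc(-c2cc[c:8]([N+:9]#[C-:2])cc2)c1>>c1coc(-c2cc[c:8]([C:2]#[N:9])cc2)c1`. The step drawn here, read from left to right, is a rearrangement of an isocyanide to a nitrile.

The starting material, `[C-:2]#[N+:9][c:8]1ccc(-c2ccco2)cc1`, is an aryl isocyanide. Its core is a six-membered benzene ring that carries a five-membered furan ring, attached through the furan carbon next to the oxygen. The isocyano group stands para to that furan link, on the ring carbon labelled C8. C8 has two ring carbons as neighbours and bears no hydrogen. On the left, C8 is bonded to N9, and C2 is the terminal atom of the group, with N9 as its only neighbour. As drawn, N9 carries a formal positive charge and C2 a formal negative charge.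

The product, `[N:9]#[C:2][c:8]1ccc(-c2ccco2)cc1`, is an aryl nitrile and an isomer of the starting material. C2 now stands between the ring and N9. N9 is the terminal atom of the cyano group, with C2 as its only neighbour. The product as drawn has no formal charges.

Reaction energies are differences between the reactant and the product, each at its lowest located minimum; electronic energies in the gas phase are used throughout; the geometries come from B3LYP-D3(BJ)/def2-SVP and stay the same at both levels. This step's reaction energy is -19.5 kcal/mol at B3LYP-D3(BJ)/def2-SVP and -21.2 kcal/mol at B3LYP-D3(BJ)/def2-TZVP, a shift of -1.7 kcal/mol. Over 192 counted steps of this class, the median shift is -1.6 kcal/mol and eight of ten fall between -1.7 kcal/mol and -1.3 kcal/mol; this step, one of those counted, lies at the lower end of that span. With a further step of this class in hand, the class's rule gives its reaction energy at B3LYP-D3(BJ)/def2-TZVP as the one at B3LYP-D3(BJ)/def2-SVP less 1.6 kcal/mol, give or take 0.3 kcal/mol, that span's farthest reach from its median; the margin tells how well the one level can stand in for the other in this class, not how accurate either is. Worked on this step, -19.5 kcal/mol less 1.6 kcal/mol makes -21.1 kcal/mol; at B3LYP-D3(BJ)/def2-TZVP the calculation gives -21.2 kcal/mol; the difference, 0.1 kcal/mol, is inside the margin.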